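`O=[S@:5](c1cccnc1)[O:6][CH2:2][C:9](Cl)=[CH2:7]`

A: Start with the groups. The sulfur S5 carries a pyridine ring, a doubly bonded oxygen and O6. O6 is joined to the methylene C2, and C2 stands on C9, which bears a chlorine and the terminal methylene C7. The step as drawn runs `O=[S@:5](c1cccnc1)[O:6][CH2:2][C:9](Cl)=[CH2:7]>>O=[S:5](c1cccnc1)([CH2:7][C:9](Cl)=[CH2:2])=[O:6]`.

B: What has to change between the two sides?

A: The new bond C7-S5 forms and C2-O6 breaks. C7-C9 drops to a single bond, C9-C2 rises to a double bond, and O6-S5 rises to a double bond. The chlorine stays on C9 and the pyridine ring stays on S5. As drawn, from left to right, this step is a [2,3] rearrangement of an allyl sulfinate to an allyl sulfone.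

B: Where was the geometry found?

A: The saddle point and the minima on both sides were optimised at B3LYP-D3(BJ)/def2-SVP, and every other level is a single point on those structures. At the saddle point the reacting atoms form a ring of five atoms: S5, O6, C2, C9 and C7.

B: Then two questions. How high is the barrier at each level, and how far does that number differ from level to level?

A: Here the level is B3LYP-D3(BJ)/def2-SVP in the gas phase, energies are told in electronic energy and a barrier is measured from the reactant at its lowest located minimum, save where something else is named. For this step the calculation finds a barrier of 37.1 kcal/mol at B3LYP-D3(BJ)/def2-SVP in the gas phase, in electronic energy, above the reactant at its lowest located minimum.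

B: And the other levels, one by one?

A: The first single point brings a barrier of 35.9 kcal/mol at B3LYP/def2-SVP//B3LYP-D3(BJ)/def2-SVP in the gas phase, in electronic energy, above the reactant at its lowest located minimum. The second yields a barrier of 31.7 kcal/mol at PBE0-D3(BJ)/def2-TZVP//B3LYP-D3(BJ)/def2-SVP in the gas phase, in electronic energy, above the reactant at its lowest located minimum. The third comes to a barrier of 43.7 kcal/mol at M06-2X/6-311+G(d,p)//B3LYP-D3(BJ)/def2-SVP in the gas phase, in electronic energy, above the reactant at its lowest located minimum. The fourth gives a barrier of 43.5 kcal/mol at ωB97X-D/def2-SVP//B3LYP-D3(BJ)/def2-SVP in the gas phase, in electronic energy, above the reactant at its lowest located minimum.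

B: Now the reaction energies, in the same order.

A: The optimised minima have a reaction energy of 4.4 kcal/mol at B3LYP-D3(BJ)/def2-SVP in the gas phase, in electronic energy, between the reactant and the product, each at its lowest located minimum. The first single point brings a reaction energy of 5.0 kcal/mol at B3LYP/def2-SVP//B3LYP-D3(BJ)/def2-SVP in the gas phase, in electronic energy, between the reactant and the product, each at its lowest located minimum. The second yields a reaction energy of -13.1 kcal/mol at PBE0-D3(BJ)/def2-TZVP//B3LYP-D3(BJ)/def2-SVP in the gas phase, in electronic energy, between the reactant and the product, each at its lowest located minimum. The third comes to a reaction energy of 2.9 kcal/mol at M06-2X/6-311+G(d,p)//B3LYP-D3(BJ)/def2-SVP in the gas phase, in electronic energy, between the reactant and the product, each at its lowest located minimum. The fourth gives a reaction energy of 2.8 kcal/mol at ωB97X-D/def2-SVP//B3LYP-D3(BJ)/def2-SVP in the gas phase, in electronic energy, between the reactant and the product, each at its lowest located minimum.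

B: Back to the barrier. What separates each single point from the level of the geometry?

A: Take them in turn: from B3LYP-D3(BJ)/def2-SVP to B3LYP/def2-SVP//B3LYP-D3(BJ)/def2-SVP the barrier, counted from the reactant at its lowest located minimum, falls by 1.2 kcal/mol; both barriers are in electronic energy in the gas phase. Next, from B3LYP-D3(BJ)/def2-SVP to PBE0-D3(BJ)/def2-TZVP//B3LYP-D3(BJ)/def2-SVP the barrier, counted from the reactant at its lowest located minimum, falls by 5.4 kcal/mol; both barriers are in electronic energy in the gas phase.

B: And the remaining two?

A: For the third, from B3LYP-D3(BJ)/def2-SVP to M06-2X/6-311+G(d,p)//B3LYP-D3(BJ)/def2-SVP the barrier, counted from the reactant at its lowest located minimum, rises by 6.6 kcal/mol; both barriers are in electronic energy in the gas phase. For the fourth, from B3LYP-D3(BJ)/def2-SVP to ωB97X-D/def2-SVP//B3LYP-D3(BJ)/def2-SVP the barrier, counted from the reactant at its lowest located minimum, rises by 6.4 kcal/mol; both barriers are in electronic energy in the gas phase. Outside that comparison, ωB97M-V/def2-TZVP, which benchmarks usually find more accurate, gives this step a barrier of 37.8 kcal/mol on the same geometries. For steps of this kind ωB97M-V/def2-TZVP puts the reaction energy about 12 kcal/mol lower than M06-2X/6-311+G(d,p) does, which would make it about -9 kcal/mol for this step. In electronic energy the step is therefore downhill, not uphill.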